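In the reaction `COC[N:9]=[N+:4]=[N-:2].CC[C:5](C)=[CH2:7]>>CC[C@:5]1(C)[N:9](COC)[N:4]=[N:2][CH2:7]1`, two bonds have to be made, N9-C5 and N2-C7, and no atom leaves its partner outright. The step drawn here, read from left to right, is a 1,3-dipolar cycloaddition of an azide to an alkene. The left side holds two molecules. The azide `COC[N:9]=[N+:4]=[N-:2]` is methoxymethyl azide: a chain of three nitrogens, N9, N4 and N2, with N9 bonded to the methylene carbon of the methoxymethyl group, a formal positive charge on N4 and a formal negative charge on N2. The alkene `[CH2:7]=[C:5](C)CC` has its double bond between C5 and C7; C7 is a methylene end bearing two hydrogens, and C5 bears a methyl group and an ethyl group. The right side holds one molecule, `CC[C@@:5]1(C)[CH2:7][N:2]=[N:4][N:9]1COC`, a five-membered ring of N9, N4, N2, C7 and C5 that carries no formal charges. C5-C7 drops to a single bond, and N9-N4 drops to a single bond. N4 and N2 are joined by a double bond in the ring. N9 bears three single bonds, to N4, to C5 and to the methoxymethyl group. C5 is a stereocentre as drawn, with N9, C7, the methyl group and the ethyl group as its four substituents. Each reaction energy is taken between the separate, relaxed molecules of the two sides; one set of geometries, optimised at B3LYP-D3(BJ)/def2-SVP, serves both levels; the energies are electronic, in the gas phase. For this step the calculation gives a reaction energy of -28.7 kcal/mol at M06-2X/def2-TZVP and of -32.2 kcal/mol at ωB97M-V/def2-TZVP; that is a shift of -3.5 kcal/mol. In this class, with 636 steps counted, the shift has its median at -3.4 kcal/mol; -4.0 kcal/mol to -2.8 kcal/mol holds eight of ten; this step, one of those counted, lies inside that span. For a further step in this class, take 3.4 kcal/mol off the value at M06-2X/def2-TZVP, and the result estimates that step's reaction energy at ωB97M-V/def2-TZVP, allowing 0.6 kcal/mol, that span's farthest reach from its median; such a margin covers the move from one level to the other and says nothing of the error left at the second. For this step the rule yields -28.7 kcal/mol less 3.4 kcal/mol, that is -32.1 kcal/mol; at ωB97M-V/def2-TZVP the calculation gives -32.2 kcal/mol, a gap of 0.1 kcal/mol, inside the margin.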